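Let us put the step on the board and read it slowly: `C/[C:8]([N:2]=[N+:9]=[N-:4])=[N:6]\c1ccc(-c2cccc(F)c2)cc1>>C[c:8]1[n:2][n:9][n:4][n:6]1-c1ccc(-c2cccc(F)c2)cc1`.

The forecaster thought of N4 swinging onto N6 as soon as it saw these structures. As drawn, from left to right, this step is an azide-tetrazole ring closure.

We can read the connections straight off the drawing. C8 carries the methyl group, a bond to N2 and a double bond to N6. N2, N9 and N4 make up the azide chain, with N4 at its end. N6 bears the aryl group, whose distal ring holds the fluorine. One new bond forms, N6-N4. The product is drawn with a five-membered ring of one carbon and four nitrogens.

The forecaster reasoned that the azide and the imine were already conjugated and close to coplanar. It thought the main cost would be bending the azide and bringing the lone pair of N6 toward N4. The forecaster argued that this cost would be paid before closure and that the gain from the new ring would come only after it. The methyl group on C8 should help N6 slightly as a weak donor. The aryl group on N6 should draw on that lone pair and should raise the barrier. The forecaster expected a strongly exothermic closure. From that it concluded that the transition state would be early, with N6-N4 still long and the azide only partly bent. The forecaster then guessed a figure for the barrier and a figure for the N6-N4 distance at the transition state.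

Now we turn to the calculation. Energies are given in electronic energy at ωB97M-V/def2-TZVP//B3LYP-D3(BJ)/def2-SVP in the gas phase, unless something else is named, and a barrier is counted from the minimum at the reactant end of the path. How high is the climb? The computed path has a 14.9 kcal/mol barrier in electronic energy above the minimum at the reactant end of the path at ωB97M-V/def2-TZVP//B3LYP-D3(BJ)/def2-SVP in the gas phase. The blind forecast of 19.0 kcal/mol for the barrier in electronic energy above the minimum at the reactant end of the path at ωB97M-V/def2-TZVP//B3LYP-D3(BJ)/def2-SVP in the gas phase came out 4.1 kcal/mol too high. Taking both ends of the step, we note a reaction energy in electronic energy between the minima at the two ends of the path at ωB97M-V/def2-TZVP//B3LYP-D3(BJ)/def2-SVP in the gas phase that comes to -17.9 kcal/mol.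

Next we look at the new bond itself. The optimised transition state has N6-N4 at 2.16 Å at the transition state. On that distance, the forecast of 2.05 Å for N6-N4 came out 0.11 Å too short, which counts as a hit. The closed ring then has N6-N4 at 1.36 Å at the product end of the path.

To go on, we need two more quantities on the board. By bond order is meant the Wiberg bond order in the IAO basis, by charge the IAO charge, at B3LYP-D3(BJ)/def2-SVP. We begin with the two atoms of the new bond. For the first of them, we write down N6 with a charge of -0.32 e at the reactant end of the path and N6 with a charge of -0.24 e at the transition state. Its partner has N4 with a charge of -0.12 e at the reactant end of the path and N4 with a charge of -0.07 e at the transition state.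

What do the bonds look like at that point? The new bond shows an N6-N4 bond order of 0.33. Around the chain we read a C8-N2 bond order of 1.15, an N6-C8 bond order of 1.67 and an N9-N4 bond order of 2.21. Along the path the bonds change in one stage. How far has the new bond come? N6-N4 has made 25% of its change in bond order at the transition state. As for the position of the transition state, the blind forecast that the transition state would be early holds: this is an early transition state.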